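In `C=CC(C)(C)c1cc(/C=C/C(=O)c2cc[c:4]([O-:8])cc2)c(OC)cc1OC.[CH3:3][Cl:6]>>C=CC(C)(C)c1cc(/C=C/C(=O)c2cc[c:4]([O:8][CH3:3])cc2)c(OC)cc1OC.[Cl-:6]`, the reacting oxygen O8 bears the formal negative charge and is bonded to the ring carbon C4. On that ring, the position across from C4 holds a ketone carbonyl group, and the carbonyl carbon is joined to a trans alkene that links it to a second ring. That second ring carries two methoxy groups and a carbon bearing two methyl groups and a vinyl group; none of these stands on or next to O8 or C4. On the other partner, C3 carries three hydrogens and Cl6, with no carbon group attached. Two bonds change as drawn: O8-C3 forms and C3-Cl6 breaks. The products are a methyl ether on the ring and a chloride anion. The step drawn here, read from left to right, is a displacement of halide from an alkyl halide by an aryloxide.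

How long is the bond that must break in the reactant, and how long are both changing bonds at the transition state? In the reactant, the chloromethane has C3-Cl6 measuring 1.81 Å at the reactant end of the path. The transition state has 1.99 Å for O8-C3 and 2.23 Å for C3-Cl6 at the transition state. The product has O8-C3 measuring 1.43 Å at the product end of the path. How are the three atoms O8, C3 and Cl6 arranged at the saddle point? The optimised structure has an angle O8-C3-Cl6 of 177° at the transition state.

Bond orders are the next measure. Here, bond orders are Wiberg bond orders from GFN2-xTB and charges are GFN2-xTB charges, on the potential's geometries. What bond orders do the two changing bonds have at the saddle point? The structure carries O8-C3 with a bond order of 0.38 at the transition state and C3-Cl6 with a bond order of 0.51. What of the bond between O8 and its ring carbon, C4? The same structure has C4-O8 with a bond order of 1.37. Which partner gives electrons, and which receives them? The substrate has given up charge at the transition state, and the chloromethane has taken up charge at the transition state.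

How high is the barrier of this step? The neural network potential OrbMol v2 was trained to reproduce ωB97M-V/def2-TZVPD; only one starting conformer was followed. For the energy, what follows is electronic energy from OrbMol v2 in the gas phase, with each barrier counted from the complex of the two partners, wherever nothing else is named. The calculation finds a barrier that comes to 15.5 kcal/mol.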